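`C=[C:4](N)[CH:8]([OH:9])[C:5](C)=[CH2:3]`

Let us start with the ring of six atoms in which everything happens at the saddle point: H9, O9, C8, C4, C5 and C3. We draw the reactant, `C=[C:4](N)[CH:8]([OH:9])[C:5](C)=[CH2:3]`, on the left. C8 is the carbinol carbon; it carries the hydroxyl group O9-H9, and it is bonded on one side to C4, the vinyl carbon that bears the amino group, and on the other side to C5, the carbon that bears a methyl group and the methylene end C3.

Now we walk round. The hydroxyl hydrogen leaves its oxygen, so O9-H9 breaks, and C3-H9 forms, which turns the methylene end into a second methyl group. C5-C3 drops to a single bond. The aminovinyl group changes its neighbour: C8-C4 breaks and C4-C5 forms. C8-O9 rises to a double bond, and what is left at C8 is an aldehyde. On the right we have `C=[C:4](N)[C:5](C)([CH3:3])[CH:8]=[O:9]`, with C5 now a quaternary carbon.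

The saddle point and the minima on both sides were optimised at B3LYP-D3(BJ)/def2-SVP, and the other levels are single points on those structures. Before any energy goes on the board, the convention: the level is B3LYP-D3(BJ)/def2-SVP in the gas phase and the energies are given in electronic energy, unless something else is named; a barrier is counted from the minimum at the reactant end of the path.

What is open? How high is this barrier, and how does the number differ when we evaluate the same structures at another level?

We take the shifts before the barriers, level by level. Set against B3LYP-D3(BJ)/def2-SVP, M06-2X/def2-TZVP//B3LYP-D3(BJ)/def2-SVP raises the barrier, counted from the minimum at the reactant end of the path, by 6.7 kcal/mol, both in electronic energy in the gas phase. Then the third level: set against B3LYP-D3(BJ)/def2-SVP, ωB97M-V/def2-TZVP//B3LYP-D3(BJ)/def2-SVP raises the barrier, counted from the minimum at the reactant end of the path, by 3.6 kcal/mol, both in electronic energy in the gas phase.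

With the shifts on the board, we write the barriers themselves beside them, in the same order of levels: the barrier in electronic energy above the minimum at the reactant end of the path in the gas phase, always with the saddle point and the minima on both sides as optimised at B3LYP-D3(BJ)/def2-SVP, comes to 59.1 kcal/mol at B3LYP-D3(BJ)/def2-SVP, 65.8 kcal/mol at M06-2X/def2-TZVP and 62.7 kcal/mol at ωB97M-V/def2-TZVP.

What does the step give back once the aldehyde stands? For the geometry's own level the calculation finds a reaction energy of -12.0 kcal/mol in electronic energy between the minima at the two ends of the path at B3LYP-D3(BJ)/def2-SVP in the gas phase. The next entry on the board is a reaction energy of -9.8 kcal/mol in electronic energy between the minima at the two ends of the path at M06-2X/def2-TZVP//B3LYP-D3(BJ)/def2-SVP in the gas phase. The third entry is a reaction energy of -11.2 kcal/mol in electronic energy between the minima at the two ends of the path at ωB97M-V/def2-TZVP//B3LYP-D3(BJ)/def2-SVP in the gas phase.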